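In `COC[C:4]#[N+:7][S-:5].CC(C)(C)[C:9]#[CH:1]>>COC[c:4]1[n:7][s:5][c:9](C(C)(C)C)[cH:1]1` two bonds have to be made, C4-C1 and S5-C9, and no bond has to be broken outright. As drawn, from left to right, this step is a 1,3-dipolar cycloaddition of a nitrile sulfide to an alkyne.

The other two bonds that change are C4-N7 and C1-C9. Each is drawn as a triple bond in its reactant, each survives in the product as a bond of the ring, and the order of each goes down. The account of the step can therefore be kept to four bonds, all of them between the five atoms C1, C4, N7, S5 and C9.

The nitrile sulfide `COC[C:4]#[N+:7][S-:5]` offers a chain of three atoms, C4, N7 and S5, with a formal positive charge on N7 and a formal negative charge on S5. S5 is the end of the molecule and carries no group. N7 has only C4 and S5 as neighbours. C4 carries a methylene group, and that methylene group bears a methoxy group, which places an oxygen atom two bonds from C4.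

The alkyne `[CH:1]#[C:9]C(C)(C)C` offers C1 and C9, and its two ends differ. C1 carries a hydrogen atom. C9 carries a tert-butyl group, whose central carbon bears three methyl groups.

The pairing as drawn joins the carbon end of the chain to the hydrogen-bearing alkyne carbon, through C4-C1, and the sulfur end to the alkyne carbon that bears the tert-butyl group, through S5-C9. The product `COC[c:4]1[cH:1][c:9](C(C)(C)C)[s:5][n:7]1` is an isothiazole, a ring of five atoms. Read round that ring, the atoms run C4, N7, S5, C9, C1 and back to C4. N7 and S5 stay bonded to each other. In the product the methoxymethyl group stands on C4, the tert-butyl group stands on C9 next to S5, and the hydrogen atom stands on C1, between C4 and C9.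

The structures fix which atoms end up joined and which groups they carry. What they leave open is the state of C4-C1 and S5-C9 at the saddle point of this step, from which a path was followed down to both ends.

Counted from the complex of the two partners, the energies are electronic, at B3LYP-D3(BJ)/def2-SVP in the gas phase; how far a bond has come is measured by the share made of its change in Wiberg bond order from end to end of the path. 11.2 kcal/mol is the barrier, -75.5 kcal/mol the reaction energy. The saddle point has C4-C1 at 2.18 Å (bond order 0.27) and S5-C9 at 3.11 Å (bond order 0.17). On the mean the two forming bonds have come 18% of their way at the saddle point; the 205 steps of its class computed alike show a median of 18%, eight of ten between 16% and 20%: this step lies inside that span. Up to a reaction energy of -75.4 kcal/mol, their median, these steps make up the more downhill half, with saddle points at a median of 17%; the other half at 19%: in this class the bonds have come less far at the saddle points of the more downhill steps; this step is of the more downhill half. Three classes computed alike, in the order of their median reaction energies, each with that median and with the median of how far the bonds have come at its saddle points: this step's class, 205 steps: -75.4 kcal/mol, 18%; a 1,3-dipolar cycloaddition of an azide to an alkene, 434 steps: -21.0 kcal/mol, 35%; a retro-Diels-Alder loss of an alkyne from a 7-oxanorbornadiene to a furan, 90 steps: +11.2 kcal/mol, 60%.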